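The step as drawn: `O=c1o[c:9](-c2ccccc2)[cH:6][cH:1][cH:5]1.OC[C:3]#[CH:2]>>O=C1O[C@@:9]2(c3ccccc3)[CH:6]=[CH:1][C@@H:5]1[C:3](CO)=[CH:2]2`.

As drawn, from left to right, this step is a Diels-Alder reaction of a 2-pyrone with an alkyne.

Two bonds form, C5-C3 and C9-C2, and none breaks. The pyrone `O=c1[cH:5][cH:1][cH:6][c:9](-c2ccccc2)o1` is a six-membered ring of five carbons and one oxygen, and it carries a carbonyl group. Its ring runs from the carbonyl carbon through C5, C1, C6 and C9 to the ring oxygen, which closes back onto the carbonyl carbon. C5 carries one hydrogen and is bonded to the carbonyl carbon. C9 carries the phenyl group and is bonded to the ring oxygen. C1 and C6 each carry one hydrogen. The alkyne `[CH:2]#[C:3]CO` is a three-carbon alcohol: C3 carries the hydroxymethyl group, and C2 is the terminal carbon, with one hydrogen. Within the pyrone ring, C5-C1 and C6-C9 each drop to a single bond, and C1-C6 rises to a double bond. C3-C2, a triple bond in the alkyne, is a double bond in the product `O=C1O[C@@:9]2(c3ccccc3)[CH:6]=[CH:1][C@@H:5]1[C:3](CO)=[CH:2]2`. That product is bridged, with C5 and C9 as its bridgeheads. Three links join them: the carbonyl carbon with the ring oxygen, C1 with C6, and C3 with C2. Both bridgeheads are drawn as stereocentres.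

Every barrier here is an electronic energy at B3LYP-D3(BJ)/def2-SVP; the geometries are those optimised in the gas phase, and a solvent model enters by single-point energies on them; every barrier is taken from the separated molecules. In the gas phase this step's barrier is 18.0 kcal/mol; in a conductor-like polarizable continuum model of toluene it is 19.0 kcal/mol: a change of +1.0 kcal/mol. Looking at all 389 counted steps of this class, the shift of the barrier has +0.7 kcal/mol as its median and +0.3 kcal/mol to +1.2 kcal/mol as the span of eight in ten; this step belongs to those counted and lies within that span. Where a further step of this class comes in, to get the barrier in the conductor-like model of toluene, add 0.7 kcal/mol to the one in the gas phase, plus or minus 0.5 kcal/mol, the farthest that the span runs from its median; such a margin leaves the continuum model's own error aside; more than half of the median shift is margin here (0.5 kcal/mol of 0.7 kcal/mol): the direction carries to a further step, the size much less so. This step's barrier by the rule is 18.0 kcal/mol plus 0.7 kcal/mol, which is 18.7 kcal/mol, beside 19.0 kcal/mol computed in the conductor-like model of toluene, so that 0.3 kcal/mol lies between the two, inside the margin; with nothing added the gap would be 1.0 kcal/mol.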